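Start with what sits on the reacting atoms in the drawing: `[CH2:9]=[S+:1][O-:6].N#C[C:2]#[C:3]C#N>>N#C[C:2]1=[C:3](C#N)[O:6][S:1][CH2:9]1`. C2 and C3 each carry a cyano group and are joined by a triple bond. C9 is a methylene end, doubly bonded to S1, which bears a formal positive charge, and O6 on that sulfur bears a formal negative charge. As drawn, from left to right, this step is a 1,3-dipolar cycloaddition of a sulfine (a thiocarbonyl oxide) to an alkyne. Partner A is `[CH2:9]=[S+:1][O-:6]`, which bears S1, O6 and C9, and partner B is `N#C[C:2]#[C:3]C#N`, which bears C2 and C3.

Two bonds form, C9-C2 and O6-C3, and they close a ring of five atoms: S1, O6, C3, C2 and C9. C9-S1 drops to a single bond. The two alkyne carbons end up joined by a double bond, each still bearing its cyano group.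

From these structures the forecaster reasoned that the two cyano groups would pull electron density away from C2 and C3. It expected the carbon end C9 to be soft and electron-rich, and it expected the oxygen end O6 to form its bond reluctantly. The forecaster concluded that attack of C9 on C2 should lead the way, with C9-C2 clearly ahead of O6-C3 at the transition state. It guessed a length for each of the two, with O6-C3 expected to stay the longer. The forecaster judged that a small reactive partner A and an activated alkyne should give an easy climb from the complex.

Now the transition state. The optimised saddle point, a structure with a single imaginary frequency of 429i cm-1, has its reacting atoms in a ring of five atoms. Its two new contacts show lengths of 2.24 Å for C9-C2 and 2.10 Å for O6-C3 at the transition state. The finished ring has a C9-C2 distance of 1.52 Å at the product end of the path and an O6-C3 distance of 1.34 Å. The blind forecast of 2.15 Å for C9-C2 at the transition state came out 0.09 Å too short, which counts as a hit. For the oxygen side, the forecast of 2.45 Å for O6-C3 came out 0.35 Å too long.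

How far has each bond come? For this question, note that charges are IAO charges and bond orders are Wiberg bond orders in the IAO basis, at B3LYP-D3(BJ)/def2-SVP. The bond order of C9-C2 at the transition state, 0.33, and that of O6-C3, 0.31, are about the same. The old bonds at the same point carry a bond order of 2.19 for C2-C3 at the transition state and a bond order of 1.42 for C9-S1. C9-C2 stands at 33% of its change in bond order, and O6-C3 stands at 27% of its change in bond order. The calculation rates the pair at a synchronicity of 0.91 at the transition state. On the relative progress of the two bonds, the blind forecast that C9-C2 would be further along than O6-C3 at the transition state has the numbers leaning in its favour: they put C9-C2 ahead, though not by enough on every measure for a firm call. On average the two forming bonds stand at 30% of their change in bond order at the transition state, and the saddle point is early. Along the whole route, the path has a single stage.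

Which partner gives up electrons on the way to this point? In the orbitals, the gap from the HOMO of partner A to the LUMO of partner B at B3LYP-D3(BJ)/def2-SVP, 3.9 eV, is smaller than the gap from the HOMO of partner B to the LUMO of partner A at B3LYP-D3(BJ)/def2-SVP, 6.8 eV. Counting charge, partner A has given up 0.12 e of charge at the transition state, and partner B has taken up 0.12 e of charge at the transition state.

How high is the climb? A word on the energies comes next: unless something else is named, an energy here is a free energy (low modes after Grimme, 1 atm) at M06-2X/def2-TZVP on geometries from B3LYP-D3(BJ)/def2-SVP in the gas phase, and a barrier is counted from the complex of the two partners. The calculation gives a 24.9 kcal/mol barrier in free energy (low modes after Grimme, 1 atm) above the complex of the two partners at M06-2X/def2-TZVP//B3LYP-D3(BJ)/def2-SVP in the gas phase. The blind forecast of 16.0 kcal/mol for the barrier in free energy (low modes after Grimme, 1 atm) above the complex of the two partners at M06-2X/def2-TZVP//B3LYP-D3(BJ)/def2-SVP in the gas phase came out 8.9 kcal/mol too low. Across the whole step the path ends with a -43.5 kcal/mol reaction energy in free energy (low modes after Grimme, 1 atm) between the minima at the two ends of the path at M06-2X/def2-TZVP//B3LYP-D3(BJ)/def2-SVP in the gas phase.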